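For the step `N[C:5](O)=[O:1].C=[CH:2][O:8]C>>C=[CH:2][O:1][C:5](N)(O)[O:8]C`, what is the barrier in two kinds of calculation, where does this step stand among its class, and what allowance does a next step of that class need? In `N[C:5](O)=[O:1]` C5 carries an amino group and a hydroxyl group and is double-bonded to O1, and in `C=[CH:2][O:8]C` C2 is the inner carbon of a vinyl group, bearing one hydrogen and joined through O8 to a methyl group. The steps classed with this one are steps that start from two molecules, taken from a public data set and computed anew; they share one pattern of bonds with it: two carbon-oxygen bonds form, a carbon-oxygen bond breaks and a carbon-oxygen double bond becomes a single bond. In the steps of one class the same bonds change and the same ones share an atom; the members have at most 10 non-hydrogen atoms. The two molecules are carbamic acid and methyl vinyl ether. O1 is the carbonyl oxygen of the acid, and O8 is the ether oxygen, bonded to C2 and to the methyl carbon. In the same step C2-O8 breaks, O8-C5 forms, C2-O1 forms, and C5-O1 drops to a single bond. At the saddle point C5, O1, C2 and O8 form a ring of four atoms. The new bonds of the product `C=[CH:2][O:1][C:5](N)(O)[O:8]C` give C5 a methoxy group through O8 and a vinyloxy group through O1, beside its amino and hydroxyl groups, and C2 now bears O1 in place of O8. The geometries come from B3LYP-D3(BJ)/def2-SVP; the barriers, electronic energies in the gas phase, count from the separated molecules. The barrier of this step: 77.6 kcal/mol at M06-2X/def2-TZVP; 75.4 kcal/mol at ωB97M-V/def2-TZVP; the move, -2.2 kcal/mol. Over 102 steps of the class, computed alike, that change has a median of -2.1 kcal/mol; its middle eight tenths run from -3.4 kcal/mol to -1.1 kcal/mol: this step lies inside that span. To estimate the barrier at ωB97M-V/def2-TZVP of a next step computed alike, take its barrier at M06-2X/def2-TZVP, add the median of the class and keep 1.3 kcal/mol as allowance; eight of ten or more of the counted steps lay inside. With nothing added this step's barriers at M06-2X/def2-TZVP and at ωB97M-V/def2-TZVP lie 2.2 kcal/mol apart; adding the median gives 75.5 kcal/mol and leaves 0.1 kcal/mol: within the allowance. The 102 steps counted include this step.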